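Five atoms make up the ring in which the bonds change, and the reaction as drawn names them: `C1C[N+:2]([O-:3])=[CH:5]C1.c1coc([C:7]#[CH:4])n1>>c1coc([C:7]2=[CH:4][C@H:5]3CCC[N:2]3[O:3]2)n1`. The step drawn here, read from left to right, is a 1,3-dipolar cycloaddition of a nitrone to an alkyne. What can be read from the drawing alone? N2 bears a positive formal charge, O3 bears a negative one, and N2 is joined to C5 by a double bond. In the partner, C4 carries a hydrogen, C7 carries a ring of oxygen, nitrogen and carbon atoms, and the two are joined by a triple bond. Two bonds form, C5-C4 and O3-C7. C5-N2 drops to a single bond, and C4-C7 is drawn as a double bond in the product.

That much the drawing settles. The rest has to be asked. How high is the saddle point between the separated molecules and this ring? Is that height one number, or does it move with the method? Does the surrounding medium touch it? And where does the step end?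

A height needs its terms stated: what follows is electronic energy at ωB97M-V/def2-TZVP on geometries from B3LYP-D3(BJ)/def2-SVP in the gas phase wherever nothing else is named, with each barrier counted from the separated molecules. On this footing the calculation finds an 11.8 kcal/mol barrier in electronic energy above the separated molecules at ωB97M-V/def2-TZVP//B3LYP-D3(BJ)/def2-SVP in the gas phase.

A sceptic stops there and asks what that figure owes to the method. One test keeps every structure in place and changes the functional and basis set alone: on the geometries optimised at B3LYP-D3(BJ)/def2-SVP, the saddle point's and those of the minima on both sides, the barrier in electronic energy above the separated molecules in the gas phase comes to 6.2 kcal/mol at B3LYP-D3(BJ)/def2-SVP, 11.5 kcal/mol at M06-2X/6-311+G(d,p), 13.2 kcal/mol at ωB97X-D/def2-TZVP and 11.8 kcal/mol at ωB97M-V/def2-TZVP. Four figures for one saddle point raise the next question: how far does each stand from the level that supplied the geometries? Going from B3LYP-D3(BJ)/def2-SVP to M06-2X/6-311+G(d,p)//B3LYP-D3(BJ)/def2-SVP, in electronic energy in the gas phase, raises the barrier, counted from the separated molecules, by 5.3 kcal/mol. Asked the same way of the next level in that row, going from B3LYP-D3(BJ)/def2-SVP to ωB97X-D/def2-TZVP//B3LYP-D3(BJ)/def2-SVP, in electronic energy in the gas phase, raises the barrier, counted from the separated molecules, by 7.0 kcal/mol.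

Is the barrier changed by what surrounds the molecules? Four continuum calculations put that to the test. Going from the gas phase to a conductor-like polarizable continuum model of acetonitrile at B3LYP-D3(BJ)/def2-SVP, in electronic energy, raises the barrier, counted from the separated molecules, by 1.8 kcal/mol. With the second model of that solvent, going from the gas phase to the SMD (solvation model based on density) continuum model of acetonitrile at B3LYP-D3(BJ)/def2-SVP, in electronic energy, moves the barrier, counted from the separated molecules, by 1.0 kcal/mol, which counts as about the same. The other solvent remains. Going from the gas phase to a conductor-like polarizable continuum model of toluene at B3LYP-D3(BJ)/def2-SVP, in electronic energy, raises the barrier, counted from the separated molecules, by 1.1 kcal/mol. Its second model completes the set: going from the gas phase to the SMD (solvation model based on density) continuum model of toluene at B3LYP-D3(BJ)/def2-SVP, in electronic energy, raises the barrier, counted from the separated molecules, by 1.1 kcal/mol.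

That leaves the end of the path, where C4 and C7 stand in the new ring. How much energy separates the two ends? The step shows a -45.6 kcal/mol reaction energy in electronic energy between the minima at the two ends of the path at ωB97M-V/def2-TZVP//B3LYP-D3(BJ)/def2-SVP in the gas phase. It also shows a -42.0 kcal/mol reaction energy in electronic energy between the minima at the two ends of the path at B3LYP-D3(BJ)/def2-SVP in the gas phase.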